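Notes on a pair: `CO[C:5]1=[C:6](F)[CH2:4][C:9](=O)[O:7][CH2:1]1>>CO[C:5]([C:6](F)=[CH2:4])=[CH2:1].O=[C:9]=[O:7]` and `CO[C:5]1=[C:6](O[Si](C)(C)C)[CH2:4][C:9](=O)[O:7][CH2:1]1>>CO[C:5]([C:6](O[Si](C)(C)C)=[CH2:4])=[CH2:1].O=[C:9]=[O:7]`.

The pair shown is made of two reactions of a single class: from left to right as drawn, a retro-hetero-Diels-Alder loss of carbon dioxide from a 3,6-dihydro-2-pyranone to a diene each time.

The one change between the two structures is the group on C6: a fluorine atom in the fluoro member, a trimethylsiloxy group bonded through its oxygen in the trimethylsiloxy member. The left-hand side of each reaction holds one molecule, a six-membered ring running C1, C5, C6, C4, C9, O7, with C9 as its carbonyl carbon and C6-C5 drawn double. The right-hand side holds two molecules: an open-chain diene with C4, C6, C5 and C1 in a row, and carbon dioxide, made from C9, O7 and the carbonyl oxygen. In both members, C4-C9 and C1-O7 break, and the ring is gone. C4-C6, C5-C1 and O7-C9 each rise to a double bond, and C6-C5 drops to a single bond. On the left-hand side the changed group sits on an atom whose bonds change, C6, which is next to C4, one end of the breaking C4-C9 bond. C1-O7 is further off, with C5 between C6 and C1. On the right-hand side the group is on C6 as an inner carbon of the diene, next to the methylene end C4 and next to C5.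

Only the medium changes; the reaction energies stay electronic and at B3LYP-D3(BJ)/def2-SVP; the structures of reactants and products were optimised once, in the gas phase, and both media use them; right-hand side less left-hand side, taken between the separate, relaxed molecules of the two sides: that is either member's reaction energy; lower means more negative or less positive, and a lower member is named only where the two differ by more than 1.0 kcal/mol.

Taken in the gas phase, the reaction energy is -4.1 kcal/mol in the fluoro member's case and -2.1 kcal/mol in the trimethylsiloxy member's: the fluoro member is lower in reaction energy by 2.0 kcal/mol.

In a conductor-like polarizable continuum model of acetonitrile, -1.4 kcal/mol is computed as the reaction energy of the fluoro member, 0.5 kcal/mol as that of the trimethylsiloxy member; the difference comes to 1.9 kcal/mol, and the lower value belongs to the fluoro member.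

The difference, the trimethylsiloxy member's reaction energy less the fluoro member's, is what a formal exchange would cost or give: the trimethylsiloxy member's reaction forwards together with the fluoro member's backwards.

From the gas phase to the conductor-like model of acetonitrile, +2.7 kcal/mol is the shift of the fluoro member's reaction energy and +2.6 kcal/mol that of the trimethylsiloxy member's; the difference was +2.0 kcal/mol and becomes +1.9 kcal/mol: a change of 0.1 kcal/mol.

The count for this class covers 300 pairs built from 247 reactions: the median sizes are 3.2 kcal/mol for the shift of a reaction energy and 0.5 kcal/mol for the change of a difference; in eight pairs out of ten the change stays at 1.0 kcal/mol or less; a lower member is named in the gas phase in 215 pairs; in the conductor-like model of acetonitrile that member stays lower in 198, gives way in 1, and the call is too close in 16; that count includes this pair.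

If the pair is a new one of this class, no correction is applied: the difference in the gas phase is taken over in the conductor-like model of acetonitrile, and eight times out of ten that misses by 1.0 kcal/mol or less; of the 215 ranked pairs the ranking survives in 198; the 0.5 kcal/mol of a difference compares with 3.2 kcal/mol for a reaction energy on its own: at least double; the accuracy of the continuum model is not what these counts test.

This pair's own difference changes by 0.1 kcal/mol between the two settings, within the rule's 1.0 kcal/mol; the ranking is the same both times: the fluoro member lies lower in the gas phase and in the conductor-like model of acetonitrile.

How often such an estimate holds was counted on some computed cases of the class; for further cases it may hold less often.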